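Begin with the ring of atoms in which the bonds change, and read it off the reaction as drawn: `o1[cH:3][cH:1][cH:6][cH:5]1.COC(=O)[CH:9]=[CH2:7]>>COC(=O)[C@@H:9]1[C@@H:5]2O[C@@H:3]([CH:1]=[CH:6]2)[CH2:7]1`. What do you have on the left? You have a five-membered ring with its oxygen between C3 and C5, and an alkene, C7-C9, with the ester group on C9. Which bonds have to change? Compare the two sides: C3-C7 forms and C5-C9 forms, and the oxygen now bridges C3 and C5. C1-C6 rises to a double bond, while C3-C1, C6-C5 and C7-C9 each drop to a single bond. At the saddle point the reacting atoms C3, C1, C6, C5, C9 and C7 form a ring of six atoms. Its shape is exo, and the carbonyl group on C9 is s-cis. The step drawn here, read from left to right, is a Diels-Alder reaction.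

Where does the geometry come from? The saddle point and the minima on both sides were optimised at B3LYP-D3(BJ)/def2-SVP in the gas phase, and every other level you meet here is a single point on those geometries. That leaves you with three questions. How high is the barrier at each level? How far does the number differ from level to level? And what reaction energy does each level give?

What follows is electronic energy at B3LYP-D3(BJ)/def2-SVP in the gas phase, with each barrier counted from the separated molecules, wherever nothing else is named.

Take the shifts now, each one counted from the level of the geometries. For the first single point, in electronic energy in the gas phase, the change from B3LYP-D3(BJ)/def2-SVP to B3LYP-D3(BJ)/def2-TZVP//B3LYP-D3(BJ)/def2-SVP raises the barrier, counted from the separated molecules, by 3.4 kcal/mol. For the second, in electronic energy in the gas phase, the change from B3LYP-D3(BJ)/def2-SVP to M06-2X/6-31G(d)//B3LYP-D3(BJ)/def2-SVP moves the barrier, counted from the separated molecules, by 0.3 kcal/mol: the two values count as about the same. With the third, in electronic energy in the gas phase, the change from B3LYP-D3(BJ)/def2-SVP to M06-2X/6-311+G(d,p)//B3LYP-D3(BJ)/def2-SVP raises the barrier, counted from the separated molecules, by 1.4 kcal/mol.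

And the barriers themselves? You start from the level of the geometries, where the saddle point carries a barrier of 15.8 kcal/mol above the separated molecules, in electronic energy at B3LYP-D3(BJ)/def2-SVP in the gas phase. Next comes a barrier of 14.8 kcal/mol above the separated molecules, in electronic energy at B3LYP-D3(BJ)/6-31G(d)//B3LYP-D3(BJ)/def2-SVP in the gas phase. The calculation then has a barrier of 19.2 kcal/mol above the separated molecules, in electronic energy at B3LYP-D3(BJ)/def2-TZVP//B3LYP-D3(BJ)/def2-SVP in the gas phase. Now turn to the other functional, which gives a barrier of 15.5 kcal/mol above the separated molecules, in electronic energy at M06-2X/6-31G(d)//B3LYP-D3(BJ)/def2-SVP in the gas phase. The last of the row is a barrier of 17.2 kcal/mol above the separated molecules, in electronic energy at M06-2X/6-311+G(d,p)//B3LYP-D3(BJ)/def2-SVP in the gas phase.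

What about the two ends of the path? Go through the levels once more, in the same order. The level of the geometries gives a reaction energy that comes to -9.1 kcal/mol between the separate, relaxed molecules of the two sides, in electronic energy at B3LYP-D3(BJ)/def2-SVP in the gas phase. Next stands a reaction energy that comes to -11.1 kcal/mol between the separate, relaxed molecules of the two sides, in electronic energy at B3LYP-D3(BJ)/6-31G(d)//B3LYP-D3(BJ)/def2-SVP in the gas phase. Then you have a reaction energy that comes to -4.3 kcal/mol between the separate, relaxed molecules of the two sides, in electronic energy at B3LYP-D3(BJ)/def2-TZVP//B3LYP-D3(BJ)/def2-SVP in the gas phase. The other functional brings a reaction energy that comes to -15.5 kcal/mol between the separate, relaxed molecules of the two sides, in electronic energy at M06-2X/6-31G(d)//B3LYP-D3(BJ)/def2-SVP in the gas phase. The row closes with a reaction energy that comes to -12.4 kcal/mol between the separate, relaxed molecules of the two sides, in electronic energy at M06-2X/6-311+G(d,p)//B3LYP-D3(BJ)/def2-SVP in the gas phase.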